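Notes to myself for later. The ring of atoms in which the bonds change, at the saddle point of `C[CH:1]=[O:5].C/[CH:8]=[CH:2]/N>>C[CH:1]1[O:5][CH:8](C)[CH:2]1N`, has four atoms: C1, O5, C8 and C2, in that order round the ring. Sorted by what happens to the bonds, this step stands with steps that start from two molecules, from a public data set, recomputed at one level, in which likewise a carbon-carbon bond forms, a carbon-oxygen bond forms, a carbon-carbon double bond becomes a single bond and a carbon-oxygen double bond becomes a single bond. The class takes in which changing bonds share an atom and leaves out all else in a structure; in size the members go up to 10 non-hydrogen atoms. Now the step itself, starting with the two molecules. One is acetaldehyde, `C[CH:1]=[O:5]`: C1 is the carbonyl carbon, double-bonded to O5, and it carries a methyl group and a hydrogen. The other is the enamine `C/[CH:8]=[CH:2]/N`, with its carbon-carbon double bond between C2 and C8. C2 carries the amino group and a hydrogen, C8 carries a methyl group and a hydrogen, and the two groups are drawn trans across that double bond. Next, the bonds. C1-C2 forms, joining the carbonyl carbon to the alkene carbon with the amino group. O5-C8 forms, joining the carbonyl oxygen to the alkene carbon with the methyl group. In the same step, C2-C8 drops to a single bond and C1-O5 drops to a single bond. The product `C[CH:1]1[O:5][CH:8](C)[CH:2]1N` is an oxetane, with the amino group on C2 and a methyl group on each of C1 and C8, the two carbons now bonded to O5. In this class two molecules meet at the saddle point; level, geometries and harmonic frequencies: B3LYP-D3(BJ)/def2-SVP, gas phase; both barriers count from the separated molecules. The energy that vibrations keep at absolute zero, the zero-point energy, differs between starting point and saddle point: that difference is added to the electronic barrier. A correction of +1.0 kcal/mol leads from this step's barrier of 56.2 kcal/mol in electronic energy to 57.2 kcal/mol with zero-point energy. Among 181 steps of this class the correction runs from +0.1 kcal/mol to +2.0 kcal/mol in four cases of five, with +1.0 kcal/mol as its median; the step told here lies inside that range. To estimate a further step of this class, add 1.0 kcal/mol to its electronic barrier and expect to be within 1.0 kcal/mol, as for at least four in five counted steps. Here: 57.2 kcal/mol by the sum, 57.2 kcal/mol by the calculation: 0.0 kcal/mol apart, inside the margin.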